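`C/[C:1](=[N:8]/[N:9](C)N)[C:3](=O)O`

A: The ring at the saddle point has four atoms: C1, N8, N9 and C3. They belong to this step: `C/[C:1](=[N:8]/[N:9](C)N)[C:3](=O)O>>C[N:9](N)[C:3](=O)O.C[C:1]#[N:8]`.

B: Take me through the structures. What is joined to what on the left?

A: C1 carries a methyl group and the carboxyl carbon C3, and it is doubly bonded to N8. N8 is singly bonded to N9, which bears a methyl group and an amino group.

B: And on the right?

A: C3 now sits on N9, so N9-C3 is the new bond. C3-C1 breaks, and N9-N8 breaks. C1-N8 is drawn triple in the nitrile. One molecule becomes two.

B: Where do the structures of the path come from?

A: The saddle point and the minima on both sides were optimised at B3LYP-D3(BJ)/def2-SVP. The other two levels, M06-2X/def2-TZVP and ωB97M-V/def2-TZVP, are single points on those structures.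

B: Then three questions are open. What does each of those two levels do to the barrier, how high is the barrier at each level, and what is the reaction energy? What are the terms for the numbers?

A: The level is B3LYP-D3(BJ)/def2-SVP in the gas phase and the energies are given in electronic energy, unless something else is named; a barrier is counted from the minimum at the reactant end of the path.

B: Begin with the shift to the first of the two.

A: In electronic energy in the gas phase, the change from B3LYP-D3(BJ)/def2-SVP to M06-2X/def2-TZVP//B3LYP-D3(BJ)/def2-SVP raises the barrier, counted from the minimum at the reactant end of the path, by 1.7 kcal/mol.

B: And the shift to the other one?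

A: In electronic energy in the gas phase, the change from B3LYP-D3(BJ)/def2-SVP to ωB97M-V/def2-TZVP//B3LYP-D3(BJ)/def2-SVP moves the barrier, counted from the minimum at the reactant end of the path, by 0.8 kcal/mol, which counts as about the same.

B: Now the barriers themselves, level by level.

A: Keeping the structures of the saddle point and of the minima on both sides as B3LYP-D3(BJ)/def2-SVP gave them, the barrier in electronic energy above the minimum at the reactant end of the path in the gas phase is 57.3 kcal/mol at B3LYP-D3(BJ)/def2-SVP, 59.0 kcal/mol at M06-2X/def2-TZVP and 56.5 kcal/mol at ωB97M-V/def2-TZVP.

B: What about the energy between the two ends of the path? Start at the level of the optimisation.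

A: The calculation gives a -30.7 kcal/mol reaction energy in electronic energy between the minima at the two ends of the path at B3LYP-D3(BJ)/def2-SVP in the gas phase.

B: And the next level?

A: There the step has a -38.3 kcal/mol reaction energy in electronic energy between the minima at the two ends of the path at M06-2X/def2-TZVP//B3LYP-D3(BJ)/def2-SVP in the gas phase.

B: And the remaining one?

A: Next comes a -37.4 kcal/mol reaction energy in electronic energy between the minima at the two ends of the path at ωB97M-V/def2-TZVP//B3LYP-D3(BJ)/def2-SVP in the gas phase.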